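What could the forecaster see? The structures, the bonds that change, the level, the medium and the question asked. It saw no number of the calculation. I start where it started, with the drawing: `CO[c:3]1o[cH:4][cH:7][cH:5]1.CN(C)C(=O)C[CH:9]=[O:2]>>CO[C@:3]12O[C@H:4]([CH:7]=[CH:5]1)[O:2][C@@H:9]2CC(=O)N(C)C`.

The step drawn here, read from left to right, is a hetero-Diels-Alder reaction of a diene with a heterodienophile.

Partner A is `CO[c:3]1[cH:5][cH:7][cH:4]o1`, which bears C3, C4, C5 and C7, and partner B is `CN(C)C(=O)C[CH:9]=[O:2]`, which bears O2 and C9.

I read the atoms one at a time. C3 carries the methoxy group and stands next to the ring oxygen of the five-membered ring. C4 is the other carbon next to that oxygen. C9 is the aldehyde carbon and O2 is its oxygen. Two bonds form: C3-C9 and C4-O2. C5-C7 rises to a double bond. C3-C5 and C7-C4 each drop to a single bond, and so does C9-O2.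

Now the forecaster's line of thought. The forecaster reasoned that the methoxy group makes the ring of partner A electron-rich. It expected C9 to be the electrophilic end of partner B. The forecaster reasoned that partner A must give up the stabilization of its ring. It expected partner B to be a reluctant reaction partner. The forecaster thought that the electron-rich ring should ease the climb. It reasoned that the main orbital interaction should lie between C3 and C9. The forecaster expected C3-C9 to be well formed at the saddle point, while C4-O2 should still be long. It reasoned that O2 should be a poor acceptor until charge had built up through the carbon-carbon contact, but it mistook the role of O2: such charge makes that oxygen a better donor, not a better acceptor. The forecaster concluded that the transition state should be central overall. It guessed a number for the barrier and a length for each forming bond.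

Now the calculation. The path is endo, and the reacting atoms form a ring of six atoms at the transition state. The saddle point has a single imaginary frequency of 472i cm-1, and the path runs in one stage.

I need energies next. Here the level is ωB97M-V/def2-TZVP//B3LYP-D3(BJ)/def2-SVP in the gas phase, energies are told in electronic energy and a barrier is measured from the separated molecules, save where something else is named.

I take the partners one at a time. Reaching its saddle-point shape costs partner A an electronic distortion energy of partner A of 31.1 kcal/mol at B3LYP-D3(BJ)/def2-SVP in the gas phase. The same step costs partner B an electronic distortion energy of partner B of 22.0 kcal/mol at B3LYP-D3(BJ)/def2-SVP in the gas phase. Against these stands an electronic interaction energy of -33.5 kcal/mol between the two distorted partners at the transition state at B3LYP-D3(BJ)/def2-SVP in the gas phase.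

Now the climb itself. One value is a barrier of 19.5 kcal/mol at B3LYP-D3(BJ)/def2-SVP in the gas phase, in electronic energy, above the separated molecules. The value for this text is a barrier of 23.1 kcal/mol at ωB97M-V/def2-TZVP//B3LYP-D3(BJ)/def2-SVP in the gas phase, in electronic energy, above the separated molecules. The blind forecast of 24.0 kcal/mol for the barrier in electronic energy above the separated molecules at ωB97M-V/def2-TZVP//B3LYP-D3(BJ)/def2-SVP in the gas phase proved 0.9 kcal/mol too high, which counts as a hit.

The whole step, from one side to the other, comes to a reaction energy of -1.7 kcal/mol at ωB97M-V/def2-TZVP//B3LYP-D3(BJ)/def2-SVP in the gas phase, in electronic energy, between the separate, relaxed molecules of the two sides.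

I turn to the geometry. The optimised structure has a C3-C9 distance of 1.88 Å at the transition state. The forecast of 1.95 Å for C3-C9 proved 0.07 Å too long, which counts as a hit.

The other forming bond comes next, with a C4-O2 distance of 2.05 Å. The forecast of 2.45 Å for C4-O2 proved 0.40 Å too long.

The path ends with a C3-C9 distance of 1.58 Å at the product end of the path and a C4-O2 distance of 1.46 Å.

Lengths are settled, and bond orders are next. Charges are IAO charges and bond orders are Wiberg bond orders in the IAO basis, at B3LYP-D3(BJ)/def2-SVP.

The forming bonds stand at C3-C9 with a bond order of 0.57 at the transition state and C4-O2 with a bond order of 0.34. Inside partner A, I read C5-C7 with a bond order of 1.60, C3-C5 with a bond order of 1.15 and C7-C4 with a bond order of 1.26. The aldehyde bond of partner B stands at C9-O2 with a bond order of 1.34.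

How far have the forming bonds come? C3-C9 has covered 63% of the way to its product bond order, and C4-O2 has covered 38% of the way to its product bond order. The two forming bonds have made 50% of their change in bond order on average, and the structure has a synchronicity of 0.76 at the transition state. The blind forecast that the transition state would be central holds: the saddle point is central.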